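Notes to self on this step, starting from the drawings. In `Fc1ccc([NH2+:7][BH3-:3])cc1`, N7 carries a para-fluorophenyl ring, H7 and the boron B3, and B3 carries H3 beside two unnamed hydrogens. As drawn, N7 has a formal plus charge and B3 a formal minus charge, on neighbouring atoms. In `C1CC1[N:8]=[CH2:6]`, N8 carries a cyclopropyl group, a three-membered ring, and a double bond to C6, and C6 is a methylene end. Neither ring changes in the drawing. The whole change as drawn is `Fc1ccc([NH2+:7][BH3-:3])cc1.C1CC1[N:8]=[CH2:6]>>Fc1ccc([NH:7][BH2:3])cc1.C1CC1[NH:8][CH3:6]`.

As drawn, from left to right, this step is a transfer of two hydrogens from an amine borane to an imine.

Reading the two sides against each other: H7 leaves N7 and goes to N8, and H3 leaves B3 and goes to C6. So H7-N8 forms, H3-C6 forms, H7-N7 breaks and B3-H3 breaks: two bonds form and two break. C6-N8 drops to a single bond, and C6 becomes a methyl group on N8. On the right-hand side of the drawing, N7 and B3 have each lost one hydrogen, stay joined to each other and carry no formal charge. What the drawing leaves open is the energy and the geometry along the way.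

The level is B3LYP-D3(BJ)/def2-SVP in the gas phase, the energies are given in electronic energy and a barrier is counted from the complex of the two partners, unless something else is named. The charges are IAO charges and the bond orders are of Wiberg's kind, in the IAO basis. The path has a single stage.

Watch H7 between N7 and N8 and H3 between B3 and C6: the point at 25% of the stretch of the path in which the bonds change has an electronic energy at B3LYP-D3(BJ)/def2-SVP in the gas phase of 16.1 kcal/mol above the complex of the two partners, with 1.43 Å for H7-N8 (bond order 0.29), 1.81 Å for H3-C6 (0.14), 1.15 Å for H7-N7 (0.59), 1.27 Å for B3-H3 (0.81).

Where does the transition state lie? The transition state comes at 32% of the stretch of the path in which the bonds change.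

How far have the bond changes come there? Judged by how far the bond changes have come at the transition state, 35% on average (under 40% early, over 60% late), the transition state is early; the per cent of the stretch says where it lies on the way, which is another measure.

And of the two new bonds, which has come further at that saddle point, H7-N8 or H3-C6? At the transition state, H7-N8 is further along than H3-C6.

How high is the saddle point? The calculation puts the step at an 18.1 kcal/mol barrier in electronic energy above the complex of the two partners at B3LYP-D3(BJ)/def2-SVP in the gas phase. Beside it stands a 22.5 kcal/mol barrier in electronic energy above the complex of the two partners at ωB97M-V/def2-TZVP//B3LYP-D3(BJ)/def2-SVP in the gas phase.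

Then the same four bonds, H7-N8, H3-C6, H7-N7 and B3-H3, once again: the point at 96% of the stretch of the path in which the bonds change has an electronic energy at B3LYP-D3(BJ)/def2-SVP in the gas phase of 14.4 kcal/mol below the complex of the two partners, with 1.01 Å for H7-N8 (bond order 0.88), 1.12 Å for H3-C6 (0.88), 1.98 Å for H7-N7 (0.03), 1.97 Å for B3-H3 (0.07).

At 96% of that stretch the path is not yet at its end: the energy there lies 11.2 kcal/mol above the minimum at the product end of the path. The calculation gives a reaction energy of -25.6 kcal/mol in electronic energy between the minima at the two ends of the path at B3LYP-D3(BJ)/def2-SVP in the gas phase.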